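The pentafluorophenyl member: `C[N+:2]([B-:5](F)(F)[CH2:1][C:7](c1c(F)c(F)c(F)c(F)c1F)=[CH2:3])=[CH2:9]>>C[N:2]([B:5](F)F)[CH2:9][CH2:3][C:7](c1c(F)c(F)c(F)c(F)c1F)=[CH2:1]`. The 4-bromophenyl member: `C[N+:2]([B-:5](F)(F)[CH2:1][C:7](c1ccc(Br)cc1)=[CH2:3])=[CH2:9]>>C[N:2]([B:5](F)F)[CH2:9][CH2:3][C:7](c1ccc(Br)cc1)=[CH2:1]`.

Each of the two reactions drawn here, read from left to right, is a transfer of the allyl group from boron to the imine carbon within the adduct of an allylborane with an imine, over a ring of six, giving an aminoborane.

The two structures differ at one position, the group on C7: a pentafluorophenyl ring in the pentafluorophenyl member, with fluorine on all five of its free carbons, and a 4-bromophenyl ring in the 4-bromophenyl member, with bromine on the carbon opposite the point of attachment. Each reactant holds a boron atom, B5, carrying two fluorines and bonded to N2 and to C1. N2 bears a positive formal charge and B5 a negative one. N2 also carries a methyl group and a double bond to the methylene carbon C9. C1 is a methylene carbon joined to C7, and C7 is double-bonded to the methylene end C3. In both members the bond C3-C9 forms and the bond C1-B5 breaks. In the same step C7-C1 rises to a double bond, while C3-C7 and N2-C9 each drop to a single bond. The reacting ring runs C1, B5, N2, C9, C3, C7. The changed group lies outside that ring, attached to C7. On C7 itself no bond forms or breaks as drawn, and C7 stands next to both C3 and C1, the carbons at the two bonds that do. Each product is a neutral molecule: N2 is bonded to B5, which keeps its two fluorines, to the methyl group and to C9; C9 connects through C3 to C7, which holds the aryl group and a terminal double bond to C1.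

Which barrier is the lower is said only for gaps over 1.0 kcal/mol; all barriers here are electronic energies from one level, B3LYP-D3(BJ)/def2-SVP; no structure is optimised anew in the solvent model: the geometries are the gas-phase ones; the zero of both barriers is the reactant at its lowest located minimum.

In the gas phase one finds a barrier of 7.1 kcal/mol for the pentafluorophenyl member and of 3.6 kcal/mol for the 4-bromophenyl member; the 4-bromophenyl member's is the lower by 3.5 kcal/mol.

In a conductor-like polarizable continuum model of acetonitrile the calculation gives 9.2 kcal/mol for the pentafluorophenyl member and 5.4 kcal/mol for the 4-bromophenyl member, a gap of 3.8 kcal/mol with the 4-bromophenyl member as the lower.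

Between the gas phase and the conductor-like model of acetonitrile the two barriers move by +2.1 kcal/mol (the pentafluorophenyl member) and +1.8 kcal/mol (the 4-bromophenyl member); the 4-bromophenyl member's barrier less the pentafluorophenyl member's makes a gap of -3.5 kcal/mol before the change and of -3.8 kcal/mol after, a move of 0.3 kcal/mol.

Among 101 counted pairs that 97 reactions of the class form, the same change of medium moves a barrier by 2.2 kcal/mol in the median and a pair's gap by 0.5 kcal/mol, sizes without sign; eight of ten gaps move by 1.0 kcal/mol or less; the order that is called in the gas phase, in 71 pairs, stands in the conductor-like model of acetonitrile in 61, is turned round in none and is too close to call in 10; this pair is among those counted.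

With a further pair of the class in view, what the gap is in the gas phase serves as the estimate in the conductor-like model of acetonitrile, and eight of ten stay within 1.0 kcal/mol of that; a single barrier is another matter: its median move, 2.2 kcal/mol, is at least twice the gap's, 0.5 kcal/mol; how true the continuum model is lies outside these numbers.

The gap of this pair moves by 0.3 kcal/mol, which lies within the 1.0 kcal/mol that covers eight cases of ten; the 4-bromophenyl member has the lower barrier in the gas phase and in the conductor-like model of acetonitrile alike: the order holds.

How often such an estimate holds was counted on some computed cases of the class; for further cases it may hold less often.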